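Two bonds have to be made in `CO[C:2]([CH:8]=[CH2:9])=[CH2:7].C/[CH:5]=[CH:3]/C=O>>CO[C:2]1=[CH:8][CH2:9][C@@H:5](C)[C@H:3](C=O)[CH2:7]1`: C9-C5 forms and C7-C3 forms. Nothing has to be broken outright, yet the drawing asks for more than those two changes. C5-C3 drops to a single bond, C2-C7 drops to a single bond and C9-C8 drops to a single bond, while C8-C2 rises to a double bond. C2, C8, C9, C5, C3 and C7 make up the new ring of six atoms. C2 keeps its methoxy group, C5 its methyl group and C3 its formyl group. As drawn, from left to right, this step is a Diels-Alder reaction. The saddle point between the two sides is exo, with the formyl group s-cis to the reacting C5-C3 double bond, and its reacting atoms form a ring of six atoms.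

What has to be known before anyone quotes a barrier for it? How high is the saddle point, counted from what, by which method, in which surroundings? And how far does the figure move when one of these changes?

A convention comes before any figure: what follows is electronic energy at ωB97M-V/def2-TZVP on geometries from B3LYP-D3(BJ)/def2-SVP in the gas phase, with each barrier counted from the separated molecules, wherever nothing else is named. In the calculation, the saddle point stands at a barrier of 22.3 kcal/mol above the separated molecules, in electronic energy at ωB97M-V/def2-TZVP//B3LYP-D3(BJ)/def2-SVP in the gas phase.

Is that figure a property of the structures alone, or also of the method that scores them? Keep the geometries and change only the scoring. One set of structures, the saddle point and the minima on both sides as optimised at B3LYP-D3(BJ)/def2-SVP, gives a barrier in electronic energy above the separated molecules in the gas phase of 15.0 kcal/mol at B3LYP-D3(BJ)/def2-SVP, 24.0 kcal/mol at B3LYP/6-31G(d), 17.3 kcal/mol at M06-2X/6-31G(d) and 22.3 kcal/mol at ωB97M-V/def2-TZVP. How large is each departure from the level that made the geometries? Set against B3LYP-D3(BJ)/def2-SVP, B3LYP/6-31G(d)//B3LYP-D3(BJ)/def2-SVP raises the barrier, counted from the separated molecules, by 9.0 kcal/mol; both barriers are in electronic energy in the gas phase. For the remaining comparison, set against B3LYP-D3(BJ)/def2-SVP, M06-2X/6-31G(d)//B3LYP-D3(BJ)/def2-SVP raises the barrier, counted from the separated molecules, by 2.3 kcal/mol; both barriers are in electronic energy in the gas phase.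

The surroundings have stayed empty so far. Does a continuum around the molecules change the count? With a first medium and a first model, the barrier, counted from the separated molecules, rises by 1.4 kcal/mol on the way from the gas phase into a conductor-like polarizable continuum model of acetonitrile, at B3LYP-D3(BJ)/def2-SVP, in electronic energy. A second model of that medium brings its own figure: the barrier, counted from the separated molecules, rises by 1.2 kcal/mol on the way from the gas phase into the SMD (solvation model based on density) continuum model of acetonitrile, at B3LYP-D3(BJ)/def2-SVP, in electronic energy. Then comes another medium, again under two models. The barrier, counted from the separated molecules, moves by 0.7 kcal/mol on the way from the gas phase into a conductor-like polarizable continuum model of toluene, at B3LYP-D3(BJ)/def2-SVP, in electronic energy: the two values count as about the same. The barrier, counted from the separated molecules, moves by 0.8 kcal/mol on the way from the gas phase into the SMD (solvation model based on density) continuum model of toluene, at B3LYP-D3(BJ)/def2-SVP, in electronic energy: the two values count as about the same.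

Where does the path lead, once `COC1=CC[C@@H](C)[C@H](C=O)C1` has formed? The step has a -27.8 kcal/mol reaction energy between the minima at the two ends of the path, in electronic energy at B3LYP-D3(BJ)/def2-SVP in the gas phase. It also has a -31.3 kcal/mol reaction energy between the minima at the two ends of the path, in electronic energy at ωB97M-V/def2-TZVP//B3LYP-D3(BJ)/def2-SVP in the gas phase.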